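`N[N+:9](=[CH2:8])[N:5]([O-:7])[CH2:2]O`

Before any number is believed, what has to happen to the atoms? C8-C2 forms and C2-N5 breaks. That is the whole of the making and breaking in `N[N+:9](=[CH2:8])[N:5]([O-:7])[CH2:2]O>>N[N:9]([CH2:8][CH2:2]O)[N:5]=[O:7]`.

Read the reactant `N[N+:9](=[CH2:8])[N:5]([O-:7])[CH2:2]O` as drawn. C8 is a methylene carbon doubly bonded to N9, which carries the positive formal charge and an amino group. N9 is bonded to N5, and N5 holds the negatively charged O7 and the hydroxymethyl carbon C2. So C2 has to leave N5 and arrive at C8, two atoms along the chain. In the product `N[N:9]([CH2:8][CH2:2]O)[N:5]=[O:7]` no formal charges remain. C8-N9 drops to a single bond, and N5-O7 rises to a double bond. At the saddle point the reacting atoms C2, N5, N9 and C8 form a ring of four atoms.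

How high is the climb to that ring, and from where is it counted? A convention has to be fixed beforehand: the level is B3LYP-D3(BJ)/def2-SVP in the gas phase and the energies are given in electronic energy, unless something else is named; a barrier is counted from the minimum at the reactant end of the path.

The saddle point and the minima on both sides were optimised at that level; each other level is a single point on those structures. For the step at the geometry's own level the calculation gives a barrier in electronic energy above the minimum at the reactant end of the path at B3LYP-D3(BJ)/def2-SVP in the gas phase that comes to 43.1 kcal/mol. Where does the path end? The calculation gives a -43.7 kcal/mol reaction energy in electronic energy between the minima at the two ends of the path at B3LYP-D3(BJ)/def2-SVP in the gas phase.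

A sceptic now asks how these figures depend on the level that is named with them. What does the dispersion term contribute? With the term taken out, the calculation gives a barrier in electronic energy above the minimum at the reactant end of the path at B3LYP/def2-SVP//B3LYP-D3(BJ)/def2-SVP in the gas phase that comes to 43.2 kcal/mol, and at B3LYP-D3(BJ)/def2-SVP, in electronic energy, the D3(BJ) dispersion term moves the barrier, counted from the minimum at the reactant end of the path, by 0.1 kcal/mol, which counts as about the same. The reaction energy then comes out as a -43.8 kcal/mol reaction energy in electronic energy between the minima at the two ends of the path at B3LYP/def2-SVP//B3LYP-D3(BJ)/def2-SVP in the gas phase.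

What does the next level in the series say about the same structures? The calculation gives a barrier in electronic energy above the minimum at the reactant end of the path at M06-2X/def2-TZVP//B3LYP-D3(BJ)/def2-SVP in the gas phase that comes to 48.1 kcal/mol, beside a -45.8 kcal/mol reaction energy in electronic energy between the minima at the two ends of the path at M06-2X/def2-TZVP//B3LYP-D3(BJ)/def2-SVP in the gas phase. Against the geometry's own level, in electronic energy in the gas phase, the change from B3LYP-D3(BJ)/def2-SVP to M06-2X/def2-TZVP//B3LYP-D3(BJ)/def2-SVP raises the barrier, counted from the minimum at the reactant end of the path, by 5.0 kcal/mol.

One level remains to be asked. Here the calculation gives a barrier in electronic energy above the minimum at the reactant end of the path at ωB97M-V/def2-TZVP//B3LYP-D3(BJ)/def2-SVP in the gas phase that comes to 45.6 kcal/mol, beside a -48.4 kcal/mol reaction energy in electronic energy between the minima at the two ends of the path at ωB97M-V/def2-TZVP//B3LYP-D3(BJ)/def2-SVP in the gas phase. Set against the starting level once again, in electronic energy in the gas phase, the change from B3LYP-D3(BJ)/def2-SVP to ωB97M-V/def2-TZVP//B3LYP-D3(BJ)/def2-SVP raises the barrier, counted from the minimum at the reactant end of the path, by 2.5 kcal/mol.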